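What the forecaster had in hand was two drawn molecules, the bonds that change, and the method that was going to be used. What it lacked was any number from the calculation: no energy, no length, no bond order. The starting materials are `[CH2:6]=[CH:5]/[CH:8]=[CH:7]/SC` and `[CH2:2]=[CH:3]C(=O)OC`, and the product is `COC(=O)[C@@H:3]1[CH2:2][CH2:6][CH:5]=[CH:8][C@@H:7]1SC`, a ring of six atoms that keeps one double bond and carries the methylthio group and the ester group on neighbouring carbons. To fix the names, partner A is `[CH2:6]=[CH:5]/[CH:8]=[CH:7]/SC`, which bears C5, C6, C7 and C8, and partner B is `[CH2:2]=[CH:3]C(=O)OC`, which bears C2 and C3. The methylthio group stands on C7, and C6 is the plain methylene end of the same four-carbon chain. In the other molecule the ester group stands on C3, and C2 is the methylene end. C6-C2 forms, and C7-C3 forms, so the ring closes in this one step. The path under study is the endo one, with the ester's carbonyl group s-cis to the C2-C3 double bond.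

The forecaster reasoned that the methylthio group would push electron density along the chain toward C6. It reasoned likewise that the ester group would pull density out of the alkene and leave C2 as the carbon most open to attack. From this the forecaster expected the two new bonds to form unequally. The link between the two methylene ends should be the shorter one at the transition state. The link between the two substituted carbons was expected to stay clearly longer. On the energy, the forecaster argued that the sulfur substituent should make the chain more reactive than a bare one, and it expected a barrier that is easy to pass. The forecaster thought that the new bonds would still be long at the top of the climb, and that the chain would have given up only a small part of its conjugation there. It concluded that the transition state would be early.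

Now to the optimised saddle point, where the reacting atoms form a ring of six atoms. For the contact between the two methylene ends the calculation finds a C6-C2 distance of 2.01 Å at the transition state. On this length, the forecast of 2.08 Å for C6-C2 is 0.07 Å longer than the calculated value and counts as a hit. The contact between the two substituted carbons comes out as a C7-C3 distance of 2.59 Å. The forecast of 2.62 Å for C7-C3 is 0.03 Å longer than the calculated value and counts as a hit. For scale, the finished ring has a C6-C2 distance of 1.53 Å at the product end of the path and a C7-C3 distance of 1.55 Å.

Lengths say where the atoms are; bond orders say what has become of the bonding. A word on definitions: the charges are IAO charges and the bond orders are of Wiberg's kind, in the IAO basis, at B3LYP-D3(BJ)/def2-SVP. In these terms C6-C2 has made 50% of its change in bond order at the transition state, and C7-C3 has made 21% of its change in bond order. The old double bonds of the chain stand at a bond order of 1.41 for C6-C5 and a bond order of 1.48 for C8-C7, while the bond between them shows a bond order of 1.39 for C5-C8. Charge has moved between the two molecules as well: partner A has given up 0.16 e of charge at the transition state. Over both new bonds, the two forming bonds have made 35% of their change in bond order on average at the transition state. As to where the saddle point lies on the way from starting materials to product, the blind forecast that the transition state would be early holds: the transition state is early.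

That leaves the height of the climb. The convention is this: unless something else is named, an energy here is an electronic energy at ωB97M-V/def2-TZVP on geometries from B3LYP-D3(BJ)/def2-SVP in the gas phase, and a barrier is counted from the separated molecules. At the level of the geometries the cost can be split into its parts, and the 15.8 kcal/mol of electronic energy to distort partner A, the 10.8 kcal/mol of electronic energy to distort partner B and the electronic interaction energy of -19.8 kcal/mol between them add up to the barrier of 6.8 kcal/mol in electronic energy above the separated molecules at B3LYP-D3(BJ)/def2-SVP in the gas phase. The whole step ends with a reaction energy of -45.9 kcal/mol in electronic energy between the separate, relaxed molecules of the two sides at ωB97M-V/def2-TZVP//B3LYP-D3(BJ)/def2-SVP in the gas phase. The climb itself, on the same footing, is a barrier of 14.8 kcal/mol in electronic energy above the separated molecules at ωB97M-V/def2-TZVP//B3LYP-D3(BJ)/def2-SVP in the gas phase. Concerning that figure, the blind forecast of 14.0 kcal/mol for the barrier in electronic energy above the separated molecules at ωB97M-V/def2-TZVP//B3LYP-D3(BJ)/def2-SVP in the gas phase lies 0.8 kcal/mol under the calculated value and counts as a hit.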